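What does it cost to carry one hydrogen and one sulfur onto the two ends of a triple bond in the same step? Let us write the reaction on the board: `CC(C)(c1cc(F)cc(F)c1)[C:4]#[CH:6].C[S:1][OH:9]>>CC(C)(c1cc(F)cc(F)c1)/[CH:4]=[CH:6]/[S@@:1](C)=[O:9]`.

As drawn, from left to right, this step is a syn addition of a sulfenic acid to an alkyne over five centres, giving the vinyl sulfoxide.

Partner A is `[CH:6]#[C:4]C(C)(C)c1cc(F)cc(F)c1`, which bears C4 and C6, and partner B is `C[S:1][OH:9]`, which bears S1, H9 and O9. We start with what the drawing tells us. In partner A, C4 and C6 are joined by the triple bond. C6 is the terminal carbon and carries its own hydrogen. C4 is attached to a quaternary carbon bearing two methyl groups and a phenyl ring with two fluorines. In partner B, S1 bears a methyl group and O9, and O9 bears H9. Reading across to the product, we see the former H9 on C4 and S1 on C6. Two bonds form, C4-H9 and C6-S1, and one breaks, O9-H9, while C4-C6 is drawn double in the product and S1-O9 goes from single to double.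

That leaves us with some open questions. How long are these three bonds at the saddle point? Do the two bonds at H9 keep pace with each other? Which partner gives up electrons on the way? And what does it cost to bend each partner into shape?

We begin with the geometry. The optimised saddle point has C4-H9 at 1.46 Å and C6-S1 at 2.35 Å and O9-H9 at 1.15 Å at the transition state. The ends of the path supply the reference points, with an O9-H9 distance of 0.97 Å at the reactant end of the path, a C4-H9 distance of 1.10 Å at the product end of the path and a C6-S1 distance of 1.81 Å.

To put progress on a common scale, we need a convention: the charges are IAO charges and the bond orders are of Wiberg's kind, in the IAO basis, at B3LYP-D3(BJ)/def2-SVP. On that scale, C4-H9 has made 36% of its change in bond order at the transition state, and O9-H9 has made 36% of its change in bond order. Along the path O9-H9 and C4-H9 change together, and at the transition state, O9-H9 and C4-H9 are about equally far along. Over on the sulfur side, C6-S1 has made 47% of its change in bond order at the transition state. On average the three forming and breaking bonds stand at 40% of their change in bond order, and this is an early transition state. The path runs in one stage.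

Now let us follow the electrons. Partner B has given up 0.18 e of charge at the transition state, and partner A has taken up 0.18 e of charge at the transition state. At the sulfur we find 0.31 e on S1 at the reactant end of the path and 0.64 e on S1 at the transition state. At the carbon receiving the hydrogen we find -0.02 e on C4 at the reactant end of the path and -0.18 e on C4 at the transition state.

Next we come back to the cost. Barriers are counted from the complex of the two partners; unless something else is named they are given in electronic energy, in the gas phase, at ωB97M-V/def2-TZVP//B3LYP-D3(BJ)/def2-SVP. The calculation gives a barrier of 21.2 kcal/mol at ωB97M-V/def2-TZVP//B3LYP-D3(BJ)/def2-SVP in the gas phase, in electronic energy, above the complex of the two partners.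

How is that climb shared between the partners? The electronic distortion energy of partner A at B3LYP-D3(BJ)/def2-SVP in the gas phase, 18.9 kcal/mol, and that of partner B, 18.1 kcal/mol, are about the same. The 18.9 kcal/mol of electronic energy to distort partner A, the 18.1 kcal/mol of electronic energy to distort partner B and the electronic interaction energy of -28.2 kcal/mol between them add up to the barrier of 8.8 kcal/mol in electronic energy above the separated molecules at B3LYP-D3(BJ)/def2-SVP in the gas phase.

And where does the step end? The path closes with a reaction energy of -24.7 kcal/mol at ωB97M-V/def2-TZVP//B3LYP-D3(BJ)/def2-SVP in the gas phase, in electronic energy, between the minima at the two ends of the path.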